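The question is which bonds change in the step `FC(F)/[CH:8]=[CH:5]/[CH:7]=[CH:3]/CCCC[CH:6]=[CH2:4]>>FC(F)[C@H:8]1[CH2:4][C@H:6]2CCCC[C@H:3]2[CH:7]=[CH:5]1` and how high its barrier stands. C8 carries the difluoromethyl group and is double-bonded to C5. C5 is singly bonded to C7, and C7 is double-bonded to C3, so C8, C5, C7 and C3 make up a conjugated diene with the difluoromethyl group on one end. The other end, C3, carries a chain of four methylene groups. That chain ends at C6, which is double-bonded to C4, a methylene end, so the reactant holds a diene and a terminal alkene in one molecule. C5 and C7, the inner carbons of the diene, bear one hydrogen each and no other group.

The chain ties C3 to C6, and the product shows that pairing: C3-C6 is a new bond, and C8-C4 is the other new bond, so two bonds form. C6-C4 drops to a single bond, C3-C7 drops to a single bond and C5-C8 drops to a single bond, while C7-C5 rises to a double bond. The product has two fused six-membered rings: a cyclohexene ring whose one double bond lies between C7 and C5, and a saturated ring made of the four methylene carbons and the two fusion carbons, C3 and C6. The difluoromethyl group stays on C8, now a ring carbon bonded to C4 and C5. As drawn, the product has three stereocentres, C8, C6 and C3.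

Each number in a solvent rests on single points at the gas-phase geometries, in electronic energy at B3LYP-D3(BJ)/def2-SVP, and is set against the gas phase; the barrier is counted from the minimum at the reactant end of the path; up to 0.5 kcal/mol counts as about the same. This ring closure has a barrier of 13.4 kcal/mol in the gas phase in the calculation. C8 bears the difluoromethyl group, and C3 bears the chain. In the conductor-like model acetonitrile raises the barrier by 1.0 kcal/mol and toluene raises it by 0.5 kcal/mol: the second counts as about the same as in the gas phase. In SMD acetonitrile raises the barrier by 0.9 kcal/mol and toluene raises it by 0.2 kcal/mol: the second counts as about the same as in the gas phase. C4 has two hydrogens, and in the product it is the ring methylene between C8 and C6. Which of the two continuum models is used, the conductor-like one or SMD, moves the barrier by no more than 0.5 kcal/mol for either solvent. Charges are IAO charges. The labelled atoms are the six carbons C3, C4, C5, C6, C7 and C8 as drawn, the four of the diene and the two of the alkene, and at them C3-C6 and C8-C4 form, C7-C5 rises to a double bond, and C3-C7, C5-C8 and C6-C4 each drop to a single bond. Signs aside, the labelled atoms bear about as much charge at the transition state as at the reactant end of the path. Of every 100 steps computed alike whose labelled atoms bear about as much charge, signs aside, at the transition state, acetonitrile in the conductor-like model lowers the barrier in 47, leaves it about the same in 35 and raises it in 18: this step is one of the 18 with the higher barrier; in SMD acetonitrile raises this step's barrier.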